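`[CH:7]#[N+:4][S-:5].CS[CH:1]=[CH2:3]>>CS[C@H:1]1[CH:7]=[N:4][S:5][CH2:3]1`

`O=[N+]([O-])c1cccc([C:7]#[N+:4][S-:5])c1.CS[CH:1]=[CH2:3]>>CS[C@H:1]1[C:7](c2cccc([N+](=O)[O-])c2)=[N:4][S:5][CH2:3]1`

Each of the two reactions drawn here, read from left to right, is a 1,3-dipolar cycloaddition of a nitrile sulfide to an alkene.

The single change: C7 carries a hydrogen atom in the hydrogen member and a 3-nitrophenyl ring in the 3-nitrophenyl member. Everything else in the two drawings is the same. That group stands directly on C7, and C7 is a reacting atom: it gains a bond. The ring is attached to C7 through one ring carbon, with the nitro group meta to that carbon.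

The nitrile sulfide is the three-atom chain C7, N4, S5: C7 triply bonded to N4, a formal plus on N4, a formal minus on S5. The partner in both members is methyl vinyl sulfide: C1 bears the methylsulfanyl group and C3 is the methylene end of the double bond.

Two bonds form, C7-C1 and S5-C3, so the two ends of the chain close onto the two alkene carbons. No bond breaks as drawn. C1-C3 drops to a single bond. C7-N4 is drawn triple in the nitrile sulfide and double in the product, and N4 stays bonded to S5.

The product of each member is a neutral five-membered ring with one sulfur, one nitrogen and three carbons. Round the ring the atoms run C1, C7, N4, S5, C3. The methylsulfanyl group stays on C1, now a stereocentre, and C7 is the imine carbon of the ring.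

Which barrier is the lower is said only for gaps over 1.0 kcal/mol; the kind of energy and the medium stay the same throughout: electronic energy, in the gas phase; both levels are asked on one set of geometries, optimised at B3LYP-D3(BJ)/def2-SVP; a barrier means, for both members, the height above the separated molecules.

The barriers at B3LYP/def2-SVP are 13.4 kcal/mol for the hydrogen member and 16.4 kcal/mol for the 3-nitrophenyl member: the hydrogen member has the lower one, by 3.0 kcal/mol.

The hydrogen member comes to a barrier of 5.9 kcal/mol at B3LYP-D3(BJ)/def2-SVP, the 3-nitrophenyl member to one of 5.2 kcal/mol: 0.7 kcal/mol apart, and so too close to call.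

The hydrogen member's barrier moves by -7.5 kcal/mol from B3LYP/def2-SVP to B3LYP-D3(BJ)/def2-SVP, the 3-nitrophenyl member's by -11.2 kcal/mol: the gap (the 3-nitrophenyl member's barrier less the hydrogen member's) goes from +3.0 kcal/mol to -0.7 kcal/mol and so moves by 3.7 kcal/mol.

For the 522 pairs counted in this class, which 364 reactions make up, the same change of level moves a barrier by 9.3 kcal/mol in the median and a pair's gap by 0.6 kcal/mol, sizes without sign; eight of ten gaps move by 1.8 kcal/mol or less; counted over the 317 pairs whose gap is called at B3LYP/def2-SVP: the same order at B3LYP-D3(BJ)/def2-SVP in 227, the other order in 8, too close to call in 82; the count holds this pair too.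

With a further pair of the class in view, the gap at B3LYP-D3(BJ)/def2-SVP is estimated as the gap at B3LYP/def2-SVP, plus or minus 1.8 kcal/mol in eight cases of ten; against a gap's 0.6 kcal/mol, a barrier's own median move is 9.3 kcal/mol: twice as much or more; these numbers leave aside how near either level comes to the truth.

The gap of this pair moves by 3.7 kcal/mol, which lies beyond the 1.8 kcal/mol of eight in ten; and the order that is called at B3LYP/def2-SVP cannot be called at B3LYP-D3(BJ)/def2-SVP.

How often such an estimate holds was counted on some computed cases of the class; for further cases it may hold less often.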